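The one thing we change is the group on a methylene carbon of the amine: a 2-furyl group in one member, a cyanomethyl group in the other. Let us put both reactions on the board, the 2-furyl member as `C[C:8](C)=[O+:7][O-:2].C[NH:1]Cc1ccco1>>C[C:8](C)([O:7][OH:2])[N:1](C)Cc1ccco1` and the cyanomethyl member as `C[C:8](C)=[O+:7][O-:2].C[NH:1]CCC#N>>C[C:8](C)([O:7][OH:2])[N:1](C)CCC#N`. In each, N1 carries a methyl group, the hydrogen H1 and that methylene. The changed group stands on the methylene, one carbon away from N1, an atom that gains one bond and loses another. The partner `C[C:8](C)=[O+:7][O-:2]` is the same in both members. Across the arrow C8-N1 forms, N1-H1 breaks, O2-H1 forms and C8-O7 drops to a single bond.

Does a change one carbon away from N1 reach the barrier at all? And if it does, which of these bonds does it touch: the new bond at N1, the old one, or the new bond to O2?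

As a convention for what comes, unless the sentence names something else, read every energy as electronic energy at ωB97M-V/def2-TZVP on geometries from B3LYP-D3(BJ)/def2-SVP in the gas phase and every barrier as measured from the separated molecules. We start with the barrier itself: going from the 2-furyl member to the cyanomethyl member raises the barrier in electronic energy above the separated molecules at ωB97M-V/def2-TZVP//B3LYP-D3(BJ)/def2-SVP in the gas phase by 1.9 kcal/mol, from -7.5 kcal/mol to -5.6 kcal/mol.

We turn to the two transition states and leave the drawn structures behind. As for how far a bond has come, by bond order is meant the Wiberg bond order in the IAO basis, at B3LYP-D3(BJ)/def2-SVP. We begin at N1, with the new bond to C8. How long is C8-N1 in each member? C8-N1 at the transition state of the cyanomethyl member, 2.03 Å, is shorter than that bond at the transition state of the 2-furyl member, 2.10 Å. And in bond order, the share of its change in bond order that C8-N1 has made at the transition state of the 2-furyl member, 31%, is smaller than that at the transition state of the cyanomethyl member, 41%.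

The other bond at N1 is the one that breaks. How long is N1-H1 at each saddle point? The optimised structures have an N1-H1 distance of 1.06 Å at the transition state of the 2-furyl member and an N1-H1 distance of 1.09 Å at the transition state of the cyanomethyl member. For its bond order, the share of its change in bond order that N1-H1 has made at the transition state of the 2-furyl member, 12%, is smaller than that at the transition state of the cyanomethyl member, 19%.

H1 ends up on O2, the oxygen drawn with the negative charge. How close have the two come? O2-H1 at the transition state of the cyanomethyl member, 1.59 Å, is shorter than that bond at the transition state of the 2-furyl member, 1.75 Å, and the share of its change in bond order that O2-H1 has made at the transition state of the cyanomethyl member, 19%, is larger than that at the transition state of the 2-furyl member, 12%.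

Within each member, which bond has come furthest? C8-N1 is further along than O2-H1 at the transition state of the 2-furyl member, and O2-H1 and N1-H1 are about equally far along at the transition state of the 2-furyl member. At the transition state of the cyanomethyl member, O2-H1 is less advanced than C8-N1, and at the transition state of the cyanomethyl member, O2-H1 and N1-H1 are about equally far along.

Where does each saddle point stand on the path? The transition state is early in both members.

Where does the step end? The reaction energy in electronic energy between the separate, relaxed molecules of the two sides at ωB97M-V/def2-TZVP//B3LYP-D3(BJ)/def2-SVP in the gas phase for the 2-furyl member, -42.8 kcal/mol, and that for the cyanomethyl member, -42.7 kcal/mol, are about the same. Another line for the board concerns the two barriers: the barrier in electronic energy above the separated molecules at B3LYP-D3(BJ)/def2-SVP in the gas phase for the cyanomethyl member, -9.3 kcal/mol, is higher than that for the 2-furyl member, -11.4 kcal/mol.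

And the O2-H1 distance at the transition state: does it go along with the barrier in this pair?

In this pair the lower barrier in electronic energy above the separated molecules at ωB97M-V/def2-TZVP//B3LYP-D3(BJ)/def2-SVP in the gas phase goes with the longer O2-H1 distance at the transition state.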